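The part that moves in both molecules is a single bond between two aromatic rings, and every other group travels with the ring that carries it. In `O=c1cc(-c2ccccc2)[cH:2][c:8](-[n:3]2[n:5]c(c[c:7]2[CH3:4])C)[n:6]1C`, compound P, a pyrazole meets a pyridone: N3 of the five-membered ring is bonded to C8 of the six-membered ring, and N3-C8 is the axis. In `C1c2c(CNc3n[c:14]([c:12]([s:16]3)-[c:10]3[n:15](C)nc[cH:11]3)[CH3:13])c(F)ccc2OC1`, compound Q, a pyrazole meets a thiazole: C10 of the pyrazole is bonded to C12 of the thiazole, and C12-C10 is the axis. The step, each time, is a biaryl-type turn through the plane. No bond forms or breaks along the way, and the drawings of start and end are alike. The origin of both energies and geometries is OrbMol v2, a neural network potential. In each drawing the two axis atoms have two ring neighbours apiece, and those four atoms meet as the rings pass through a common plane. The axes themselves differ. Compound P has a ring nitrogen at one end and a ring carbon at the other, and it pairs a five-membered ring with a six-membered one. Compound Q has ring carbons at both ends, and both of its rings are five-membered. The molecules differ in more than the groups beside the axis. Compound P carries a phenyl group on the ring carbon bonded to C2, a carbonyl group on the ring carbon bonded to N6, and a further methyl group on the pyrazole carbon bonded to N5. Compound Q carries, on the thiazole carbon between the ring nitrogen and S16, an amino group whose nitrogen leads through a methylene link to a fluorinated benzene ring fused to a five-membered ring containing oxygen.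

Take compound P first. Next to the axis of compound P, C7 bears a methyl group, N5 is bare, N6 bears a methyl group and C2 bears a hydrogen. In the flat form of compound P C7 lines up with C2, and N5 with N6. The twist of one ring against the other of compound P moves from about 70° through 7° in the transition structure to about 65°. Where C7 of compound P passes C2, H4···H2 closes to 1.98 Å at the transition state. What does that passage cost? Values are gas-phase electronic energy, measured from the starting minimum. The computation yields an 11.8 kcal/mol barrier for compound P. A single starting conformer stands behind each barrier. End minus start of compound P comes to 0.0 kcal/mol, and the two count as level. The potential mimics ωB97M-V in def2-TZVPD.

The second case runs through the same sequence of points. Next to the axis of compound Q, N15 bears a methyl group, C11 bears a hydrogen, C14 bears a methyl group and S16 is bare. At the transition state C14 of compound Q faces C11 and S16 faces N15. At the start the twist about C12-C10 of compound Q is about 65°, at the saddle point 0°, at the end about 65°. Where C14 of compound Q passes C11, the nearest approach is H13···H11 at 2.22 Å. The second search finds a saddle point 3.6 kcal/mol above the start for compound Q. Each molecule has a single located transition state here, and others may exist. The end minus the start of compound Q comes to 0.1 kcal/mol, and the two count as level. Which axis costs more to turn through the plane? The barrier of compound P is 8.2 kcal/mol higher than that of compound Q.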